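For the step `[CH:9]#[N+:4][NH-:5].O=C1C=CC(=O)N1C[CH:3]=[CH2:2]>>O=C1C=CC(=O)N1C[C@H:3]1[NH:5][N:4]=[CH:9][CH2:2]1`, how far along its path does the saddle point lie, how does that go with the reaction energy, and does this step go with its class?

The groups at the reacting atoms can be read off the drawn structures. The molecule `[CH:9]#[N+:4][NH-:5]` carries only hydrogen there: C9 bears one hydrogen, N5 bears one hydrogen, and the central N4 bears none. N4 is drawn with a formal positive charge and N5 with a formal negative charge. C9 is joined to N4 by a triple bond, and N4 is joined to N5 by a single bond. The second molecule, `[CH2:2]=[CH:3]CN1C(=O)C=CC1=O`, has a double bond between C2 and C3. C2 is a methylene end with two hydrogens and no other group. C3 bears one hydrogen and a methylene group, and that methylene group joins C3 to the nitrogen of a maleimide ring. This ring has five atoms: the nitrogen, two carbonyl carbons and the two carbons of a ring double bond. The imide nitrogen stands two bonds from C3, and each carbonyl carbon stands three bonds from it. The carbonyl groups and the ring double bond are drawn unchanged in the product.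

The step drawn here, read from left to right, is a 1,3-dipolar cycloaddition of a nitrile imine to an alkene.

Two bonds form. C9-C2 joins the carbon end of the nitrile imine to the methylene end of the alkene, and N5-C3 joins the nitrogen end of the nitrile imine to the alkene carbon that bears the substituent. C2-C3 drops to a single bond. C9-N4, a triple bond as drawn in the reactant, is a double bond as drawn in the product. N4-N5 is drawn single on both sides. No bond breaks and no hydrogen moves: C9, N5, C2 and C3 each keep theirs. At the saddle point the reacting atoms form a ring of five atoms, running through C9, C2, C3, N5 and N4.

The product `O=C1C=CC(=O)N1C[C@@H:3]1[CH2:2][CH:9]=[N:4][NH:5]1` has a five-membered ring with a double bond between C9 and N4, and its formal charges are gone. In that ring, N5 still bears its hydrogen and is bonded to N4 and C3, while C2 is a methylene group between C3 and C9. C3 is a stereocentre as drawn, and its methylene group still links the new ring to the imide nitrogen.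

A bond's progress is the share made of its change in Wiberg bond order from end to end of the path; the energies, electronic, in the gas phase, at B3LYP-D3(BJ)/def2-SVP, count from the complex of the two partners.

The barrier comes to 9.5 kcal/mol, the reaction energy to -58.5 kcal/mol.

The saddle point has C9-C2 at 2.29 Å (bond order 0.29) and N5-C3 at 2.41 Å (bond order 0.23).

There the two forming bonds have come 26% of their way on the mean; in its class, 273 steps computed alike, the median is 23% and eight of ten lie between 19% and 26%: this step lies at the upper edge of that span, within a point of its end.

Cut in two at their median reaction energy, -56.0 kcal/mol, these steps part so: the more downhill half has its saddle points at a median of 22%, the other half at 25%: in this class the bonds have come less far at the saddle points of the more downhill steps; this step is of the more downhill half.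

From class to class: of the 87 classes computed alike, the third whose median reaction energies are the most downhill (-107.9 kcal/mol to -31.5 kcal/mol) has its classes' saddle points at a median of 27%, the middle third 39%, the third at the uphill end (-9.5 kcal/mol to +39.7 kcal/mol) 51%; this step's class, at -56.0 kcal/mol, is of the first third; for related steps textbooks know this direction, the more downhill the earlier the saddle point, as the Hammond postulate.

In this step's class the bonds have come within 4 points of the class's median in eight of ten or more of the steps: so much to allow for on a next step of the class; less far the more downhill that next step is.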